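`CNC(=O)/[CH:3]=[CH:7]/[O:6][CH2:9][CH:2]=[CH2:4]`

C3-C4 forms and O6-C9 breaks in this rearrangement of a single molecule, and four further bonds change their order in the same step: C7-O6 rises to a double bond, C9-C2 rises to a double bond, C3-C7 drops to a single bond and C2-C4 drops to a single bond. The reactant is `CNC(=O)/[CH:3]=[CH:7]/[O:6][CH2:9][CH:2]=[CH2:4]`, an open-chain ether. Its oxygen, O6, links two carbon chains. On one side stands C7, which carries one hydrogen and is doubly bonded to C3. C3 in turn carries one hydrogen and the methylamide group, whose carbonyl carbon is attached directly to C3 and whose nitrogen bears one hydrogen and one methyl group. The double bond between C3 and C7 is drawn trans, with the amide group and O6 on opposite sides. On the other side of O6 stands the methylene carbon C9, joined to C2, which carries one hydrogen and is doubly bonded to the terminal methylene carbon C4. C9, C2 and C4 bear hydrogen and no other substituent. At the transition state C3, C7, O6, C9, C2 and C4 form a ring of six atoms, a boat, with the amide carbonyl group s-cis to the reacting C3-C7 double bond. The product is `CNC(=O)[C@H:3]([CH2:4][CH:2]=[CH2:9])[CH:7]=[O:6]`, again an open chain. O6 now stands as the carbonyl oxygen of an aldehyde group, with C7 as its carbon and one hydrogen on C7. C3 is a stereocentre as drawn: it holds one hydrogen, the methylamide group, the aldehyde carbon C7 and the methylene carbon C4. From C4 the chain runs to C2 and ends in C9, a terminal methylene doubly bonded to C2. The three-carbon chain is attached through C9 in the reactant and through C4 in the product. The methylamide group stays on C3 in both structures.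
This reaction's class has a card, which rests on 54 reactions of our own computing; each is, as drawn, a Claisen-type [3,3]-sigmatropic rearrangement of an allyl vinyl or allyl aryl ether, sulfide or amine, and has a path that joins its two ends; all of them are computed here along the path that passes through a boat-shaped saddle point, start from a 1-substituted allyl vinyl ether, and vary in the (E) group on the end carbon of the vinyl part. At ωB97M-V/def2-TZVP//B3LYP-D3(BJ)/def2-SVP in the gas phase, all energies are electronic; a barrier counts from the minimum at the reactant end of the path. On the card the middle eight tenths of the barriers run from 34.3 kcal/mol to 37.4 kcal/mol, around a median of 36.1 kcal/mol. Tried on its own members, each left out in turn, the median of the others misses the calculated barrier by 0.9 kcal/mol on the mean; 94% of these estimates lie within two kcal/mol. For this reaction the estimate, the median of the other members, is 36.0 kcal/mol. The barrier from the calculation itself is 37.4 kcal/mol. Among the card's barriers this one lies at the upper edge of the span that holds eight of ten. The estimate is 1.4 kcal/mol too low; this miss is about as large as the card's mean error, 0.9 kcal/mol. At the saddle point, for C3-C4 eight of ten of the card's reactions have 2.41 Å to 2.51 Å, the card estimates 2.45 Å, and the calculation gives 2.41 Å; for O6-C9 eight of ten of the card's reactions have 1.98 Å to 2.04 Å, the card estimates 2.01 Å, and the calculation gives 1.99 Å. Judged by how far the bond changes have come, the transition state is central.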